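Which bonds have to be made and broken in `COC(=O)[C:9]1=[C:3](OC(C)(C)C)[O:6][C:8](=[O:2])[C:4]1=[O:7]>>COC(=O)[C:9]([C:3](OC(C)(C)C)=[O:6])=[C:4]=[O:7].[C-:8]#[O+:2]`?

O6-C8 and C8-C4 have to break, and no bond forms.

As drawn, from left to right, this step is a loss of carbon monoxide from a furan-2,3-dione to an alpha-oxoketene.

Let us go through the reactant atom by atom. It is a five-membered ring of C9, C3, O6, C8 and C4, with O6 as its one ring oxygen. C8 and C4 are neighbours in the ring, and each bears a carbonyl oxygen: O2 on C8 and O7 on C4. C3 and C9 are joined by the ring's carbon-carbon double bond. Besides O6, C3 bears a tert-butoxy group, and C9 bears a methyl ester group.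

Both breaking bonds sit at C8, the atom that departs with O2 as the second product. That product is drawn with a triple bond between C8 and O2, a formal negative charge on C8 and a formal positive charge on O2. The four ring atoms that stay behind form an open chain. O6 has C3 as its one neighbour, and O6-C3 rises to a double bond, which makes C3 the carbonyl carbon of a tert-butyl ester. C9-C3 drops to a single bond. C4-C9 rises to a double bond. C4 then bears two double bonds, one to C9 and one to O7, and has no other neighbour.

Every barrier is taken from the reactant at its lowest located minimum; a solvent model enters by single points alone, on the geometries optimised in the gas phase; every barrier here is an electronic energy at B3LYP-D3(BJ)/def2-SVP.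

In the gas phase this step's barrier is 21.1 kcal/mol; in a conductor-like polarizable continuum model of acetonitrile it is 26.2 kcal/mol: the change of medium shifts the barrier by +5.1 kcal/mol.

Among the steps counted for the class, 368 in all, a median shift of +3.1 kcal/mol is found, and a span of +1.8 kcal/mol to +3.7 kcal/mol for eight of ten; this step belongs to those counted and lies above that span.

For a further step that belongs to this class, the estimate of the barrier in the conductor-like model of acetonitrile is the value in the gas phase plus 3.1 kcal/mol, the margin being 1.3 kcal/mol, the span's greatest distance from the median; the margin tells how well the one medium's barrier can stand in for the other's, nothing on the continuum model's accuracy.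

For the step at hand, 21.1 kcal/mol plus 3.1 kcal/mol gives 24.2 kcal/mol, beside 26.2 kcal/mol computed in the conductor-like model of acetonitrile; the two lie 2.0 kcal/mol apart, outside the margin; with nothing added the gap would be 5.1 kcal/mol.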